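Read from the structures, `[H]/N=[CH:1]/C.C=[C:8](C)[NH2:4]>>C=[CH:8]C.[H]/N=[C:1](/C)[NH2:4]` places a methyl group and the hydrogen H1 on the imine carbon C1, and a methyl group and the amino nitrogen N4 on the alkene carbon C8. A carbon-hydrogen bond forms, a carbon-nitrogen bond forms, a carbon-hydrogen bond breaks and a carbon-nitrogen bond breaks: this step and the other members of its class, steps that start from two molecules, taken from a public data set and computed anew, share this pattern of bonds. In the steps of one class the same bonds change and the same ones share an atom; the members have at most 9 non-hydrogen atoms. The molecule `[H]/N=[CH:1]/C` is an imine: C1 is doubly bonded to a nitrogen that carries a hydrogen of its own. The partner `C=[C:8](C)[NH2:4]` is an enamine: C8 is doubly bonded to a terminal methylene carbon, and N4 is the nitrogen of an amino group with two hydrogens. As drawn, C8 bears no hydrogen, and the imine nitrogen is the one nitrogen on C1. Between the two molecules, H1 and N4 trade places in the same step. C1-H1 breaks and C8-H1 forms, carrying the hydrogen from the imine carbon to the alkene carbon. C8-N4 breaks and N4-C1 forms, carrying the amino group the opposite way. At the saddle point, C1, H1, C8 and N4 make up a ring of four atoms. The products are an amidine, `[H]/N=[C:1](/C)[NH2:4]`, in which C1 now bears the amino group beside the imine nitrogen, and propene, `C=[CH:8]C`, in which C8 now bears the former H1. Geometries from B3LYP-D3(BJ)/def2-SVP; on them electronic energies in the gas phase, barriers from the separated molecules. Between M06-2X/def2-TZVP and ωB97M-V/def2-TZVP this step's barrier moves by +1.2 kcal/mol: from 81.5 kcal/mol to 82.7 kcal/mol. The class's own record, 60 steps computed alike: a median move of +1.0 kcal/mol, eight of ten from -0.5 kcal/mol to +1.5 kcal/mol: this step lies inside that span. The class moves by +1.0 kcal/mol in the median, by less than its allowance; on a single step the median may help or not; what carries over to a next step computed alike is the barrier at M06-2X/def2-TZVP plus the class's median, with an allowance of 1.5 kcal/mol, as an estimate of the barrier at ωB97M-V/def2-TZVP: in the class itself that held for eight of ten or more of the steps. Two distances for this step: 1.2 kcal/mol between its barriers at M06-2X/def2-TZVP and at ωB97M-V/def2-TZVP as they stand, 0.2 kcal/mol once the median is added (82.5 kcal/mol): the latter is within the allowance. This step belongs to the 60 steps counted.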